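The bonds to be made and broken can be read from the reaction as drawn: `F/[CH:4]=[CH:5]/[CH:9]=[CH2:3].O=C/[CH:8]=[CH:6]/c1ccco1>>O=C[C@H:8]1[C@H:4](F)[CH:5]=[CH:9][CH2:3][C@@H:6]1c1ccco1`. As drawn, from left to right, this step is a Diels-Alder reaction. Two new bonds stand on the product side, C3-C6 and C4-C8, and no pair of atoms bonded on the reactant side is drawn apart. The left-hand molecule is the diene, a chain of four carbons, C4, C5, C9 and C3, with one fluorine on C4; C3 is its methylene end. The right-hand molecule is the dienophile, an aldehyde whose carbon-carbon double bond joins C8 and C6: the formyl group stands on C8, and a furan ring stands on C6, bound through the ring carbon next to the ring oxygen. In the product, C3-C6 joins the methylene end of the diene to the carbon bearing the furan ring, and C4-C8 joins the carbon bearing fluorine to the carbon bearing the formyl group. C5-C4, C3-C9 and C6-C8 each drop to a single bond, and C9-C5 rises to a double bond. The product is a ring of six carbons with one double bond, drawn with defined configuration at C4, C6 and C8. Each reaction energy is taken between the separate, relaxed molecules of the two sides; the energies are electronic, in the gas phase; one set of geometries, optimised at B3LYP-D3(BJ)/def2-SVP, serves both levels. At B3LYP-D3(BJ)/def2-SVP this step's reaction energy is -34.7 kcal/mol; at B3LYP-D3(BJ)/def2-TZVP it is -27.0 kcal/mol, a shift of +7.7 kcal/mol. In this class, with 4,069 steps counted, the median shift is +7.6 kcal/mol and eight of ten fall between +5.0 kcal/mol and +8.9 kcal/mol; among those counted, this step lies inside that span. As to a further step of the class, the estimate of the reaction energy at B3LYP-D3(BJ)/def2-TZVP is the value at B3LYP-D3(BJ)/def2-SVP plus 7.6 kcal/mol, give or take 2.6 kcal/mol (how far that span reaches from its median); it is the shift's spread that the margin measures: how near either level comes to the true value is another matter. On this step: -34.7 kcal/mol plus 7.6 kcal/mol gives -27.1 kcal/mol, against -27.0 kcal/mol at B3LYP-D3(BJ)/def2-TZVP, a gap of 0.1 kcal/mol, inside the margin. On the same geometries the more reliable ωB97M-V/def2-TZVP gives this step a reaction energy of -40.0 kcal/mol.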